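Exam question: describe how the step `CC(C)(C)[C:9]#[N+:7][CH2-:8].CS[C:2]#[CH:5]>>CS[C:2]1=[CH:5][C:9](C(C)(C)C)=[N:7][CH2:8]1` runs along its path, from the reactant end to the product end, and state how high its barrier is and where its transition state lies.

Answer. At the reactant end stand `[CH2-:8][N+:7]#[C:9]C(C)(C)C` and `[CH:5]#[C:2]SC`. In the molecule with the tert-butyl group, C8 is a methylene end with a formal negative charge. It is bonded to N7, which carries a formal positive charge, and N7 is joined to C9 by a triple bond. C9 bears the tert-butyl group. In the alkyne, C2 and C5 share a triple bond, C2 bears the methylthio group and C5 bears a hydrogen atom. As drawn, from left to right, this step is a 1,3-dipolar cycloaddition of a nitrile ylide to an alkyne.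

Comparing the two sides of the drawing, two bonds form, C9-C5 and C8-C2. Each joins a carbon of one molecule to a carbon of the other: C9 and C8 come from the molecule with the tert-butyl group, C5 and C2 from the alkyne. With them a ring of five atoms closes: C2, C5, C9, N7 and C8. C9-N7 is drawn as a triple bond on the left and as a double bond on the right, and C5-C2 is drawn in the same way. In the drawn ring, the methylthio group stands on C2, the tert-butyl group stands on C9, and C8 is a methylene carbon between C2 and N7. C5 keeps its hydrogen atom.

The two contacts to read along the path are C9-C5 and C8-C2, each by distance and bond order. By bond order is meant the Wiberg bond order in the IAO basis, by charge the IAO charge. Here the level is B3LYP-D3(BJ)/def2-SVP in the gas phase, energies are told in electronic energy and a barrier is measured from the complex of the two partners, save where something else is named.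

Take C9 and C5, then C8 and C2: the point at 2% of the stretch of the path in which the bonds change has an electronic energy at B3LYP-D3(BJ)/def2-SVP in the gas phase of 3.7 kcal/mol above the complex of the two partners, with 2.65 Å for C9-C5 (bond order 0.08), 3.00 Å for C8-C2 (0.05).

How high is the barrier? The calculation gives a barrier of 5.3 kcal/mol above the complex of the two partners, in electronic energy at B3LYP-D3(BJ)/def2-SVP in the gas phase. Beside it stands a barrier of 7.3 kcal/mol above the complex of the two partners, in electronic energy at ωB97M-V/def2-TZVP//B3LYP-D3(BJ)/def2-SVP in the gas phase.

Where does the transition state lie? Judged by how far the bond changes have come at the transition state, 16% on average (under 40% early, over 60% late), the transition state is early; the per cent of the stretch says where it lies on the way, which is another measure. Along the path the bonds change in one stage.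

Look again at C9-C5 and C8-C2: the point at 27% of the stretch of the path in which the bonds change has an electronic energy at B3LYP-D3(BJ)/def2-SVP in the gas phase of 5.3 kcal/mol above the complex of the two partners, with 2.39 Å for C9-C5 (bond order 0.22), 2.68 Å for C8-C2 (0.15). The point at 27% of that stretch is not the path's end: its energy stands 98.7 kcal/mol above the minimum at the product end of the path. The step has a -93.4 kcal/mol reaction energy between the minima at the two ends of the path, in electronic energy at B3LYP-D3(BJ)/def2-SVP in the gas phase.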